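`CCC[NH2+:9][BH3-:4].C1CC1[N:2]=[CH2:3]`

Take a pencil and start with what sits on the reacting atoms. N9 carries a propyl chain, the boron B4, the hydrogen H9 and one further hydrogen, and it is drawn with a positive charge. B4 carries H4 and two further hydrogens, and it is drawn with a negative charge. In the other partner, N2 bears a cyclopropyl group and stands in a double bond to C3, a methylene end with two hydrogens. Here is the step as drawn: `CCC[NH2+:9][BH3-:4].C1CC1[N:2]=[CH2:3]>>CCC[NH:9][BH2:4].C1CC1[NH:2][CH3:3]`. The step drawn here, read from left to right, is a transfer of two hydrogens from an amine borane to an imine.

Now read the two sides against each other, label by label. H9 starts on nitrogen and ends on nitrogen, moved from N9 to N2. H4 starts on boron and ends on carbon, moved from B4 to C3. So H9-N2 and H4-C3 form, H9-N9 and B4-H4 break, and C3-N2 drops to a single bond. On the right, N9 keeps its propyl chain and one hydrogen, B4 keeps two hydrogens, and both formal charges are gone. C3 now holds three hydrogens, and N2 holds the former H9 beside its cyclopropyl group.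

That is everything the drawing tells you. The rest has to come from the path, and you will want to put your questions to it one at a time.

To follow it you need two conventions. Here the level is B3LYP-D3(BJ)/def2-SVP in the gas phase, energies are told in electronic energy and a barrier is measured from the complex of the two partners, save where something else is named. The bond orders are of Wiberg's kind, in the IAO basis and the charges are IAO charges.

Now keep your eye on H9 and H4 as you walk along the path. 26% of the way along the stretch of the path in which the bonds change, the electronic energy at B3LYP-D3(BJ)/def2-SVP in the gas phase lies 14.7 kcal/mol above the complex of the two partners; H9-N2 measures 1.57 Å (bond order 0.18), H4-C3 measures 1.71 Å (0.16), H9-N9 measures 1.07 Å (0.71), B4-H4 measures 1.25 Å (0.79).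

Where does the transition state lie? 42% of the stretch of the path in which the bonds change lies before the transition state. The calculation finds there a barrier of 19.0 kcal/mol above the complex of the two partners, in electronic energy at B3LYP-D3(BJ)/def2-SVP in the gas phase. Next to that, you have a barrier of 24.8 kcal/mol above the complex of the two partners, in electronic energy at ωB97M-V/def2-TZVP//B3LYP-D3(BJ)/def2-SVP in the gas phase.

How far have the four bonds moved at that point? At the transition state the four forming and breaking bonds stand, on average, at 40% of their change in bond order; under 40% counts as early and over 60% as late, so it is central; the per cent of the stretch measures something else, the place on the way. And the two bonds at H9, how do they stand against each other there? H9-N9 and H9-N2 are about equally far along at the transition state. The two bonds at H4? B4-H4 and H4-C3 are about equally far along at the transition state.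

Do the two new bonds change together or one after the other? Along the path H9-N2 and H4-C3 change together. As for the profile, the path has a single stage.

Now look again at H9 and H4, and at the atoms they are moving to. 51% of the way along the stretch of the path in which the bonds change, the electronic energy at B3LYP-D3(BJ)/def2-SVP in the gas phase lies 12.5 kcal/mol above the complex of the two partners; H9-N2 measures 1.12 Å (bond order 0.65), H4-C3 measures 1.31 Å (0.60), H9-N9 measures 1.47 Å (0.25), B4-H4 measures 1.49 Å (0.35). At 51% of that stretch the path is not yet at its end: the energy there lies 35.2 kcal/mol above the minimum at the product end of the path. The calculation gives a reaction energy of -22.7 kcal/mol between the minima at the two ends of the path, in electronic energy at B3LYP-D3(BJ)/def2-SVP in the gas phase.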